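Which bonds have to be made and broken in `COc1ccc([C:2]2=[CH:5][CH2:3][O:4][S@@:8](=O)[CH2:7]2)cc1>>COc1ccc([C:2]([CH:5]=[CH2:3])=[CH2:7])cc1.O=[S:8]=[O:4]`? Read the two sides against each other. C7-S8 breaks and C3-O4 breaks, and the ring of six atoms drawn on the left, C2, C5, C3, O4, S8 and C7, opens. Nothing new links atoms that were apart. C7-C2 rises to a double bond and C5-C3 rises to a double bond, while C2-C5 drops to a single bond. O4-S8 rises to a double bond as well. The methoxyphenyl group stays on C2 on both sides.

The step drawn here, read from left to right, is a retro-hetero-Diels-Alder loss of sulfur dioxide from a sultine to a diene.

At the saddle point the reacting atoms form a ring of six atoms, and the shape is exo. That saddle point and the minima on both sides were optimised at B3LYP-D3(BJ)/def2-SVP, and every other level you meet below is a single point on those geometries. How high is the barrier, then? And how far does that number differ from one level to the next?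

What follows is electronic energy at B3LYP-D3(BJ)/def2-SVP in the gas phase wherever nothing else is named, with each barrier counted from the reactant at its lowest located minimum. Take the shifts before the barriers themselves, one level at a time. Begin with the level that keeps the functional and changes the basis set: set against B3LYP-D3(BJ)/def2-SVP, B3LYP-D3(BJ)/def2-TZVP//B3LYP-D3(BJ)/def2-SVP lowers the barrier, counted from the reactant at its lowest located minimum, by 5.1 kcal/mol, both in electronic energy in the gas phase. Stay on that basis set and take another functional: set against B3LYP-D3(BJ)/def2-SVP, PBE0-D3(BJ)/def2-TZVP//B3LYP-D3(BJ)/def2-SVP raises the barrier, counted from the reactant at its lowest located minimum, by 1.1 kcal/mol, both in electronic energy in the gas phase. Now comes another functional on another basis set: set against B3LYP-D3(BJ)/def2-SVP, M06-2X/6-311+G(d,p)//B3LYP-D3(BJ)/def2-SVP raises the barrier, counted from the reactant at its lowest located minimum, by 7.4 kcal/mol, both in electronic energy in the gas phase. The last level has another functional again, on the basis set of the geometry's own level: set against B3LYP-D3(BJ)/def2-SVP, ωB97X-D/def2-SVP//B3LYP-D3(BJ)/def2-SVP raises the barrier, counted from the reactant at its lowest located minimum, by 8.4 kcal/mol, both in electronic energy in the gas phase.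

Now the barriers themselves, in the same order. What do you start from? The calculation gives a 20.0 kcal/mol barrier in electronic energy above the reactant at its lowest located minimum at B3LYP-D3(BJ)/def2-SVP in the gas phase. And with the functional kept and the basis set changed? There the step has a 14.8 kcal/mol barrier in electronic energy above the reactant at its lowest located minimum at B3LYP-D3(BJ)/def2-TZVP//B3LYP-D3(BJ)/def2-SVP in the gas phase. What about the next functional on that basis set? Here the step carries a 21.1 kcal/mol barrier in electronic energy above the reactant at its lowest located minimum at PBE0-D3(BJ)/def2-TZVP//B3LYP-D3(BJ)/def2-SVP in the gas phase. And the level after it? The step comes with a 27.4 kcal/mol barrier in electronic energy above the reactant at its lowest located minimum at M06-2X/6-311+G(d,p)//B3LYP-D3(BJ)/def2-SVP in the gas phase. The last of the five assigns a 28.3 kcal/mol barrier in electronic energy above the reactant at its lowest located minimum at ωB97X-D/def2-SVP//B3LYP-D3(BJ)/def2-SVP in the gas phase.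

What about the two sides of the reaction, the sultine on the left, the diene and sulfur dioxide on the right, each relaxed on its own? Take the levels in the same order again. The computed step has a 16.7 kcal/mol reaction energy in electronic energy between the separate, relaxed molecules of the two sides at B3LYP-D3(BJ)/def2-SVP in the gas phase. Next stands a 6.4 kcal/mol reaction energy in electronic energy between the separate, relaxed molecules of the two sides at B3LYP-D3(BJ)/def2-TZVP//B3LYP-D3(BJ)/def2-SVP in the gas phase. Then you meet a 15.3 kcal/mol reaction energy in electronic energy between the separate, relaxed molecules of the two sides at PBE0-D3(BJ)/def2-TZVP//B3LYP-D3(BJ)/def2-SVP in the gas phase. After it comes a 19.1 kcal/mol reaction energy in electronic energy between the separate, relaxed molecules of the two sides at M06-2X/6-311+G(d,p)//B3LYP-D3(BJ)/def2-SVP in the gas phase. The series closes with an 18.2 kcal/mol reaction energy in electronic energy between the separate, relaxed molecules of the two sides at ωB97X-D/def2-SVP//B3LYP-D3(BJ)/def2-SVP in the gas phase. Outside that comparison, ωB97M-V/def2-TZVP, which benchmarks usually find more accurate, gives this step a barrier of 24.5 kcal/mol and a reaction energy of +10.1 kcal/mol on the same geometries.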